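The groups on and next to the reacting atoms can be read straight from the drawing: `C/[N:6]=[N+:8](\C)[N-:2]C(=O)C(F)(F)F.COC[CH:7]=[CH2:4]>>COC[C@H:7]1[N:2](C(=O)C(F)(F)F)[N:8](C)[N:6](C)[CH2:4]1`. The step drawn here, read from left to right, is a 1,3-dipolar cycloaddition of an azimine to an alkene.

The left-hand molecule is an open chain of three nitrogens, N6, N8 and N2. N6 carries a methyl group and is drawn with a double bond to N8. N8, the middle nitrogen, carries a second methyl group and the formal positive charge. N2, at the other end of the chain, carries the formal negative charge and a trifluoroacetyl group: a carbonyl carbon stands right next to N2, and the carbon beyond that carbonyl bears three fluorines.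

The right-hand molecule is a small alkene. C7 is the alkene carbon that bears one hydrogen and a methoxymethyl group, whose methylene links it to the ether oxygen. C4 is the other end of the double bond, a methylene end with two hydrogens.

Each end of the nitrogen chain meets one end of the alkene. N6, the end with the methyl group, is joined to C4, and the N6-C4 bond forms. N2, the end with the trifluoroacetyl group, is joined to C7, and the N2-C7 bond forms. The N6-N8 bond drops to a single bond, and the C4-C7 bond drops to a single bond. Nothing leaves either molecule, and every group stays on the atom that brought it.

What is new in the product is a ring of C7, N2, N8, N6 and C4, with three nitrogens in a row and two carbons. The formal charges on N8 and N2 are gone, and C7 is now a ring carbon and a drawn stereocentre that bears the methoxymethyl group.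

Electronic energies in the gas phase, barriers from the separated molecules; both levels on geometries from B3LYP-D3(BJ)/def2-SVP. The barrier of this step: 14.3 kcal/mol at B3LYP/def2-SVP; 2.7 kcal/mol at B3LYP-D3(BJ)/def2-SVP; the move, -11.6 kcal/mol. Of its class 154 steps are computed alike: for them that move has a median of -10.3 kcal/mol, and eight of ten lie between -11.6 kcal/mol and -8.5 kcal/mol: this step lies at the lower edge of that span. The barrier at B3LYP/def2-SVP with the class's median added came within 1.8 kcal/mol of the barrier at B3LYP-D3(BJ)/def2-SVP in eight of ten or more of these steps: allow for as much on a next step of the class. Held against this step: the sum, 4.0 kcal/mol, lies 1.3 kcal/mol from the barrier at B3LYP-D3(BJ)/def2-SVP, 2.7 kcal/mol: inside the allowance. B3LYP-D3(BJ)/def2-SVP puts this step's barrier too low: on the same geometries ωB97M-V/def2-TZVP gives 10.4 kcal/mol.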